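`C[C:4](C#N)=[N+:8]=[N-:7].C[C:6](C)=[N:1]C1CC1`

Five atoms make up the ring in which the bonds change: C4, N8, N7, N1 and C6. Accept only what the drawing shows, and read it atom by atom: `C[C:4](C#N)=[N+:8]=[N-:7].C[C:6](C)=[N:1]C1CC1>>C[C@:4]1(C#N)[N:8]=[N:7][N:1](C2CC2)[C:6]1(C)C`. As drawn, from left to right, this step is a 1,3-dipolar cycloaddition of a diazo compound to an imine.

On the left, C4 carries a methyl group and a cyano group and is double-bonded to N8. N8 bears a formal plus charge, and N7, double-bonded to N8, bears a formal minus charge. In the second molecule, C6 carries two methyl groups and is double-bonded to N1, and N1 carries a cyclopropyl ring. On the right these five atoms are closed into one ring, with C4 joined to C6 and N7 joined to N1, and both formal charges are gone. Two bonds form, C4-C6 and N7-N1. C4-N8 drops to a single bond, and C6-N1 drops to a single bond. N8-N7 is drawn double on both sides. C4 keeps its methyl and cyano groups, C6 keeps both methyl groups, and N1 keeps its cyclopropyl ring.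

Any claim about heights or bonds needs its terms stated. What follows is electronic energy at B3LYP-D3(BJ)/def2-SVP in the gas phase, with each barrier counted from the complex of the two partners, wherever nothing else is named. By bond order is meant the Wiberg bond order in the IAO basis, by charge the IAO charge.

The atoms to watch are the pairs C4 and C6, N7 and N1, unbonded in the drawing on the left. Take a point on the climb: how far apart do these pairs stand there, and at what energy? At 26% of the stretch of the path in which the bonds change, the electronic energy at B3LYP-D3(BJ)/def2-SVP in the gas phase is 27.7 kcal/mol above the complex of the two partners, with C4-C6 at 2.29 Å (bond order 0.27), N7-N1 at 2.14 Å (0.27).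

Next comes the saddle point itself. Where does the transition state lie? The transition state comes at 34% of the stretch of the path in which the bonds change. How far have the bond changes come at it? Judged by how far the bond changes have come at the transition state, 37% on average (under 40% early, over 60% late), the transition state is early; the per cent of the stretch says where it lies on the way, which is another measure. And how high is that summit? The calculation gives a 28.8 kcal/mol barrier at B3LYP-D3(BJ)/def2-SVP in the gas phase, in electronic energy, above the complex of the two partners, with a 29.4 kcal/mol barrier at ωB97M-V/def2-TZVP//B3LYP-D3(BJ)/def2-SVP in the gas phase, in electronic energy, above the complex of the two partners beside it. The path has a single stage.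

A doubter's eye goes back to C4-C6 and N7-N1, the two bonds that the drawing promises. What has become of them by the close of the stretch? At 99% of the stretch of the path in which the bonds change, the electronic energy at B3LYP-D3(BJ)/def2-SVP in the gas phase is 2.9 kcal/mol below the complex of the two partners, with C4-C6 at 1.56 Å (bond order 0.94), N7-N1 at 1.40 Å (1.08). At 99% of that stretch the path is not yet at its end: the energy there lies 7.6 kcal/mol above the minimum at the product end of the path. The calculation finds a -10.5 kcal/mol reaction energy at B3LYP-D3(BJ)/def2-SVP in the gas phase, in electronic energy, between the minima at the two ends of the path. B3LYP-D3(BJ)/def2-SVP puts this step's reaction energy too high: on the same geometries ωB97M-V/def2-TZVP gives -17.9 kcal/mol.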